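Let us put on the board what the forecaster could see, and what stayed hidden. It could see the two drawn structures, the reactant `C/[C:9]([C:3](=O)[CH3:2])=[C:8](\N)O` and the product `C[C:9](=[C:3]=O)[C:8](N)(O)[CH3:2]`, the list of bonds that change, and the level and medium. It saw no number from the calculation.

We read the drawings ourselves. In the reactant the methyl carbon C2 is bonded to the carbonyl carbon C3. C3 is bonded to C9, and C9 is double-bonded to C8, which bears the amino and hydroxyl groups. In the product C2 stands on C8. So C2-C8 forms and C2-C3 breaks. C3-C9 rises to a double bond, and C8-C9 drops to a single bond. The reacting atoms C2, C3, C9 and C8 make a ring of four atoms at the transition state.

Now the forecast. The forecaster reasoned that a methyl group bridging two distant carbons could keep only weak partial bonds to both. It reasoned that the old carbon-carbon bond would have to be largely given up while the new one gave back little, so the barrier should be very high. The forecaster judged that the amino and hydroxyl groups would give little help once C8 is saturated. It thought that trading the conjugated ketone for a ketene should make the step uphill. From an uphill step the forecaster inferred that the transition state would be late, and it expected C2-C8 to be somewhat shorter there than C2-C3.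

We turn to the geometry of the saddle point. The calculation gives 2.20 Å for C2-C8 and 2.07 Å for C2-C3 at the transition state. The forecaster's guess that C2-C8 would be the shorter of the two does not hold. A word on terms, for what comes next: by bond order is meant the Wiberg bond order in the IAO basis, by charge the IAO charge, at B3LYP-D3(BJ)/def2-SVP on the data set's geometries. At the migrating methyl group the calculation gives a bond order of 0.35 for C2-C8 at the transition state and a bond order of 0.39 for C2-C3. In the three-carbon unit it gives a bond order of 1.52 for C3-C9 and a bond order of 1.03 for C8-C9. On how far each bond to the methyl carbon has come: C2-C8 has made 35% of its change in bond order, and C2-C3 has made 61% of its change in bond order. For the pair: the two forming and breaking bonds have made 48% of their change in bond order on average. The charges the calculation gives are a charge of -0.59 e on C2, a charge of 0.37 e on C3 and a charge of 0.43 e on C8.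

Now we need energies, and for those a convention: the level is B3LYP-D3/TZVP in the gas phase and the energies are given in electronic energy, unless something else is named; a barrier is counted from the reactant as the data set optimised it on its own. The energies are the RGD1 data set's own, at B3LYP-D3/TZVP; the set assigned the saddle point to this reaction with a trained classifier and reports no path followed from it at a DFT level; bond orders and charges are ours, at B3LYP-D3(BJ)/def2-SVP on the data set's geometries. For the climb the calculation gives a barrier of 79.4 kcal/mol in electronic energy at B3LYP-D3/TZVP in the gas phase (above the reactant as the data set optimised it on its own). Between the two sides it gives a reaction energy of 30.4 kcal/mol in electronic energy at B3LYP-D3/TZVP in the gas phase (between the molecules of the two sides, each as the data set optimised it on its own). For the way back it gives a reverse barrier of 49.0 kcal/mol in electronic energy at B3LYP-D3/TZVP in the gas phase (above the product as the data set optimised it on its own).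

We go through the verdicts one at a time. On the height: the blind forecast of 68.0 kcal/mol for the barrier in electronic energy at B3LYP-D3/TZVP in the gas phase (above the reactant as the data set optimised it on its own) came out 11.4 kcal/mol too low. On the forming bond: the blind forecast of 2.05 Å for C2-C8 at the transition state came out 0.15 Å too short, which counts as a hit. On the breaking bond: the forecast of 2.15 Å for C2-C3 came out 0.08 Å too long, which counts as a hit. On the position of the saddle point: the blind forecast that the transition state would be late does not hold: the saddle point is central.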